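Before any energy is quoted, what has to happen to the bonds? In `[H]/[N:6]=[C:8](\N)[CH:4](/C=C\N)[NH2:7]` two bonds break and one forms. C4-C8 breaks, and the molecule comes apart there. N7-H7 breaks. N6-H7 forms, and the hydrogen atom H7 ends up on the nitrogen atom at the other side of the cleaved bond. The whole step is `[H]/[N:6]=[C:8](\N)[CH:4](/C=C\N)[NH2:7]>>[NH2+]=[C-:8][NH2:6].[H]/[N:7]=[CH:4]/C=C\N`.

What is left on each side? C4 keeps its chain of two carbon atoms with the terminal amino group, and C4-N7 rises to a double bond in `[H]/N=C/C=C\N`. C8 leaves with its two nitrogen atoms as `[NH2:6][C-:8]=[NH2+]`, drawn with a negative formal charge on C8 and a positive one on a nitrogen atom. C8-N6 drops to a single bond, and the bond from C8 to its other nitrogen atom rises to a double bond as drawn.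

Which atoms take part at the saddle point? They are H7, N7, C4, C8 and N6, and at the transition state these reacting atoms form a ring of five atoms.

A sceptic now asks what a barrier for this step means at all. What must be fixed before a number can be read? Here is the convention: the level is B3LYP-D3(BJ)/def2-SVP in the gas phase and the energies are given in electronic energy, unless something else is named; a barrier is counted from the minimum at the reactant end of the path. The saddle point and the minima on both sides were optimised at that level only, and every other level is a single point on those structures.

How high is the barrier, then, and what does each of the other levels say of it? To take them one name after another, with the saddle point and the minima on both sides kept as optimised at B3LYP-D3(BJ)/def2-SVP, the barrier in electronic energy above the minimum at the reactant end of the path in the gas phase comes to 42.5 kcal/mol at B3LYP-D3(BJ)/def2-SVP, 41.8 kcal/mol at B3LYP/def2-SVP, 46.7 kcal/mol at M06-2X/def2-TZVP and 47.3 kcal/mol at ωB97M-V/def2-TZVP.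

A second question concerns the products, drawn with separated charges on one fragment. Where do the products lie against the reactant? The geometry's own level yields a reaction energy in electronic energy between the minima at the two ends of the path at B3LYP-D3(BJ)/def2-SVP in the gas phase that comes to 30.6 kcal/mol. Leaving out the dispersion term leaves a reaction energy in electronic energy between the minima at the two ends of the path at B3LYP/def2-SVP//B3LYP-D3(BJ)/def2-SVP in the gas phase that comes to 28.1 kcal/mol. The next single point brings a reaction energy in electronic energy between the minima at the two ends of the path at M06-2X/def2-TZVP//B3LYP-D3(BJ)/def2-SVP in the gas phase that comes to 32.5 kcal/mol. The remaining one comes with a reaction energy in electronic energy between the minima at the two ends of the path at ωB97M-V/def2-TZVP//B3LYP-D3(BJ)/def2-SVP in the gas phase that comes to 31.9 kcal/mol.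

What remains to be asked is how each barrier stands against that of the geometry's own level. What does the dispersion term alone do? For this saddle point, at B3LYP-D3(BJ)/def2-SVP, in electronic energy, the D3(BJ) dispersion term moves the barrier, counted from the minimum at the reactant end of the path, by 0.6 kcal/mol, which counts as about the same. And the two levels with the other basis set? For the one, in electronic energy in the gas phase, the change from B3LYP-D3(BJ)/def2-SVP to M06-2X/def2-TZVP//B3LYP-D3(BJ)/def2-SVP raises the barrier, counted from the minimum at the reactant end of the path, by 4.3 kcal/mol. For the other, in electronic energy in the gas phase, the change from B3LYP-D3(BJ)/def2-SVP to ωB97M-V/def2-TZVP//B3LYP-D3(BJ)/def2-SVP raises the barrier, counted from the minimum at the reactant end of the path, by 4.9 kcal/mol.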